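`C[C@@:7]1(c2c(F)c(F)c(F)c(F)c2F)[CH:1]=[CH:3][O:2]1>>C/[C:7](c1c(F)c(F)c(F)c(F)c1F)=[CH:1]/[CH:3]=[O:2]`

`C[C@:7]1(c2ccc(Br)cc2)[CH:1]=[CH:3][O:2]1>>C/[C:7](c1ccc(Br)cc1)=[CH:1]/[CH:3]=[O:2]`

As drawn, from left to right, either reaction is a four-electron ring opening of a 2H-oxete.

What stays the same in both reactions is the core: a four-membered ring of three carbon atoms and one oxygen atom, holding one carbon-carbon double bond. In the labels, O2 is bonded to C3 and to C7, C3 is double-bonded to C1, and C1 is bonded to C7. C7 is the saturated ring carbon and a stereocentre, and besides its two ring bonds it carries a methyl group and an aryl ring. In each reaction O2-C7 breaks, the ring opens, and no new bond forms between atoms that were unconnected. Then C1-C7 rises to a double bond, O2-C3 rises to a double bond, and C3-C1 drops to a single bond. The one group that differs is the aryl ring. The pentafluorophenyl member bears a benzene ring with fluorine on all five free positions; the 4-bromophenyl member bears a benzene ring with bromine opposite the point of attachment and hydrogen on the other four free positions. In both members this group sits directly on C7, an atom of the breaking bond. The products are open-chain unsaturated aldehydes: C3 and O2 make up the aldehyde group, and C7 keeps its methyl group and its aryl ring.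

The zero of both barriers is the reactant at its lowest located minimum; no lower barrier is named where the two lie within 1.0 kcal/mol; the level B3LYP-D3(BJ)/def2-SVP and the gas phase apply to every barrier here; each structure is optimised at B3LYP-D3(BJ)/def2-SVP, and the harmonic frequencies are computed on it at the same level; a zero-point-corrected energy holds the electronic energy and the zero-point energy of the harmonic vibrations. In electronic energy the calculation gives 23.9 kcal/mol for the pentafluorophenyl member and 21.4 kcal/mol for the 4-bromophenyl member, a gap of 2.5 kcal/mol with the 4-bromophenyl member as the lower. In the zero-point-corrected energy the barrier is 22.0 kcal/mol for the pentafluorophenyl member and 19.6 kcal/mol for the 4-bromophenyl member: the two lie 2.4 kcal/mol apart, and the 4-bromophenyl member has the lower barrier. Between electronic energy and the zero-point-corrected energy the two barriers move by -1.9 kcal/mol (the pentafluorophenyl member) and -1.8 kcal/mol (the 4-bromophenyl member); the gap between the two, counted as the 4-bromophenyl member's barrier less the pentafluorophenyl member's, changes from -2.5 kcal/mol to -2.4 kcal/mol, by 0.1 kcal/mol. Over 368 counted pairs, made of 264 reactions of this class, by size, the median move is 1.8 kcal/mol for a barrier and 0.1 kcal/mol for a gap, and eight gaps of ten move by 0.3 kcal/mol or less; the order that is called in electronic energy, in 296 pairs, stands in the zero-point-corrected energy in 291, is turned round in none and is too close to call in 5; the count takes in this pair too. Turning to a further pair of the class, the estimate of the gap in the zero-point-corrected energy is the gap in electronic energy, to within 0.3 kcal/mol in eight cases of ten; the barriers themselves move at least twice as far: 1.8 kcal/mol in the median against 0.1 kcal/mol; none of these numbers says how accurate the harmonic treatment is. For this pair the gap's move is 0.1 kcal/mol: within the 0.3 kcal/mol that covers eight cases of ten; the order of the two holds, with the 4-bromophenyl member the lower in electronic energy as in the zero-point-corrected energy.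

How often such an estimate holds was counted on some computed cases of the class; for further cases it may hold less often.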